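Bonds to make and break, read off `CC(=O)[N:1]=[S@:6](c1ccc([N+](=O)[O-])cc1)[CH2:8][CH:2]=[CH2:9]>>CC(=O)[N:1]([CH2:9][CH:2]=[CH2:8])[S:6]c1ccc([N+](=O)[O-])cc1`: C9-N1 forms, C8-S6 breaks.

The step drawn here, read from left to right, is a [2,3] rearrangement of an allyl sulfilimine to an N-allyl sulfenamide.

The reactant is the sulfilimine. S6 carries three groups as drawn: a para-nitrophenyl group, the allyl chain through C8, and N1 through a double bond. The drawing gives S6 a defined configuration, which makes it a stereocentre. N1 has one other partner, the carbonyl carbon of an acetyl group. The allyl chain reads C8, C2, C9: C8 is the methylene bonded to S6, C2 is the inner carbon, and C9 is the terminal methylene, joined to C2 by the double bond. N1 and C9 share no bond in the reactant; they are linked only through S6, C8 and C2.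

The product is the sulfenamide, and its allyl chain hangs from the other end. C9 is a methylene bonded to N1, C9-C2 drops to a single bond, and C2-C8 rises to a double bond, which leaves C8 as the terminal methylene. The nitrogen-sulfur bond is drawn single in the product. S6 has two partners there, N1 and the para-nitrophenyl group, and the drawing gives it no configuration. N1 has three partners: the acetyl carbon, S6 and C9.

A barrier is counted from the reactant at its lowest located minimum; barriers are told in electronic energy, at B3LYP-D3(BJ)/def2-SVP; no structure was relaxed in a solvent model: each such model acts on the gas-phase geometries as they are. For this step the calculation gives a barrier of 13.3 kcal/mol in a conductor-like polarizable continuum model of acetonitrile and of 12.9 kcal/mol in the SMD (solvation model based on density) continuum model of acetonitrile, a shift of -0.4 kcal/mol with the change of model. Across the 43 steps counted in this class, the median of the shifts is -0.7 kcal/mol, and -0.8 kcal/mol to -0.4 kcal/mol is the span of eight in ten; this step is one of the counted; it lies at the upper edge of that span. Turning to a further step of this class, take 0.7 kcal/mol off the value in the conductor-like model of acetonitrile, and the result estimates that step's barrier in the SMD model of acetonitrile, plus or minus 0.3 kcal/mol, the span's greatest distance from the median; the margin takes up the spread of the shift: how near a continuum model comes to a real solvent is another matter. Carried out on this step, the rule gives 13.3 kcal/mol less 0.7 kcal/mol, that is 12.6 kcal/mol; the barrier computed in the SMD model of acetonitrile is 12.9 kcal/mol, and that leaves 0.3 kcal/mol, inside the margin; had nothing been taken off, 0.4 kcal/mol would lie between the two. On the same geometries the more reliable ωB97M-V/def2-TZVP puts this step's gas-phase barrier 7.9 kcal/mol higher than B3LYP-D3(BJ)/def2-SVP does.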